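`CCC(=O)[C:4]1=[CH:2][CH:7]=[CH:9][S:1][C:6]1(C)C>>CCC(=O)[C:4](/[CH:2]=[CH:7]\[CH:9]=[S:1])=[C:6](C)C`

`C[C:6]1(C)[S:1][CH:9]=[CH:7][CH:2]=[C:4]1c1ccc(C#N)cc1>>C[C:6](C)=[C:4](c1ccc(C#N)cc1)/[CH:2]=[CH:7]\[CH:9]=[S:1]`

One class holds both reactions shown: taken from left to right as drawn, either one is a six-electron ring opening of a 2H-thiopyran, in which the bond from sulfur to the saturated ring carbon breaks, to an open-chain thiocarbonyl compound with a cis middle double bond.

The single change between the two structures: the propanoyl member has a propanoyl group on C4, and the 4-cyanophenyl member has a 4-cyanophenyl group on that same atom. On the left-hand side of each reaction stands a six-membered ring with one sulfur in it. Its atoms in order are S1, C9, C7, C2, C4 and C6. C6 is the saturated ring carbon and bears two methyl groups, while C7-C9 and C4-C2 are drawn as double bonds. On the right-hand side of each reaction stands an open chain, running from S1 through C9, C7, C2 and C4 to C6, with a thiocarbonyl end at S1. For both members, S1-C6 breaks, and no pair of atoms is bonded on the right that was unbonded on the left. S1-C9 rises to a double bond, C2-C7 rises to a double bond, and C6-C4 rises to a double bond. C4-C2 drops to a single bond, and C7-C9 drops to a single bond. On both sides the varied group sits directly on C4, an atom whose bonds change, and that puts it one bond away from C6. In the propanoyl member its carbonyl carbon is the atom bonded to C4. In the 4-cyanophenyl member a phenyl ring carbon is bonded to C4, and the cyano group stands at the para position of that ring.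

A reaction energy is, for both members, the difference between the reactant and the product, each at its lowest located minimum, left-hand side subtracted from right-hand side; reactants and products keep the structures optimised at B3LYP-D3(BJ)/def2-SVP, where their harmonic frequencies are computed as well; lower means more negative or less positive, and a lower member is named only where the two differ by more than 1.0 kcal/mol; neither the level nor the medium changes: each number is a reaction energy at B3LYP-D3(BJ)/def2-SVP in the gas phase; the conditions behind a free energy are an ideal gas at 1 atm for each molecule, and 298.15 K.

Taken in electronic energy, the reaction energy is 18.3 kcal/mol in the propanoyl member's case and 16.1 kcal/mol in the 4-cyanophenyl member's; the difference comes to 2.2 kcal/mol, and the lower value belongs to the 4-cyanophenyl member.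

The propanoyl member has a reaction energy of 15.1 kcal/mol in free energy, the 4-cyanophenyl member one of 13.1 kcal/mol: a difference of 2.0 kcal/mol, and the 4-cyanophenyl member lies lower.

The 4-cyanophenyl member's reaction energy less the propanoyl member's equals the energy of an exchange on paper, in which the 4-cyanophenyl member's reaction runs forwards and the propanoyl member's backwards.

Between electronic energy and free energy the shifts in reaction energy are -3.2 kcal/mol for the propanoyl member, -3.0 kcal/mol for the 4-cyanophenyl member; the difference reads -2.2 kcal/mol in electronic energy and -2.0 kcal/mol in free energy and so changes by 0.2 kcal/mol.

For this class the count runs over 222 pairs, which draw on 205 reactions: this change of the kind of energy shifts a reaction energy by 2.8 kcal/mol and the difference within a pair by 0.3 kcal/mol, median sizes; in eight pairs out of ten the difference changes by at most 0.6 kcal/mol; ranking is possible in electronic energy for 181 pairs: in free energy the ranking comes out the same in 171, opposite in none, too close to call in 10; this pair was itself counted for the class.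

For a pair of the class that was not counted, take the difference as it stands in electronic energy and use that value in free energy: eight pairs out of ten stay within 0.6 kcal/mol; the lower member stays the lower in 171 of 181 pairs that can be ranked; one reaction energy alone shifts by 2.8 kcal/mol in the median, at least double the 0.3 kcal/mol of a difference; the accuracy of the harmonic treatment is not what these counts test.

For this pair the rule is off by 0.2 kcal/mol, a miss within the 0.6 kcal/mol that covers eight pairs in ten; the ranking is the same both times: the 4-cyanophenyl member lies lower in electronic energy and in free energy.

How often such an estimate holds was counted on some computed cases of the class; for further cases it may hold less often.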